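I have three bonds to settle in `CS[C:4](=[S:9])[O:5][C@H:2](CCC1CC1)[CH3:7]>>CS[C:4]([SH:9])=[O:5].C1CC1CC[CH:2]=[CH2:7]`: H7-S9 forms, H7-C7 breaks, C2-O5 breaks. As drawn, from left to right, this step is a Chugaev elimination.

I read the atoms one by one. C4 carries the methylthio group, S9 and O5. O5 is bonded to C2. C2 is a stereocentre in the reactant. It carries C7, a methyl carbon that holds H7, and the chain that ends in the cyclopropyl ring. C2 has two neighbours with hydrogens on them, C7 and the methylene of the chain. As drawn, the hydrogen comes from C7. So H7 has to travel from C7 to S9. That is settled.

Now the atoms involved: H7, C7, C2, O5, C4, S9. They form a ring of six atoms at the transition state. The drawing gives me the rest of the bookkeeping. C7-C2 rises to a double bond. O5-C4 rises to a double bond. C4-S9 drops to a single bond. One fragment keeps C4 with its methylthio group, O5, S9 and H7: that is `CSC(=O)S`. The other keeps C2, C7 and the chain with its ring: that is `C=CCCC1CC1`. The cyclopropyl ring stands unchanged on both sides of the arrow.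

I fix that and go on to the path. What follows is electronic energy at B3LYP-D3(BJ)/def2-SVP in the gas phase, with each barrier counted from the minimum at the reactant end of the path, wherever nothing else is named. The bond orders are of Wiberg's kind, in the IAO basis.

I look at C2-O5 here. Once 51% of the stretch of the path in which the bonds change lies behind, the electronic energy at B3LYP-D3(BJ)/def2-SVP in the gas phase has come to 32.7 kcal/mol above the minimum at the reactant end of the path; H7-S9 measures 1.92 Å (bond order 0.22), H7-C7 measures 1.18 Å (0.68), C2-O5 measures 2.10 Å (0.34).

Where does the transition state lie? The transition state is reached at 60% of the stretch of the path in which the bonds change.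

How high does it stand? The calculation gives a barrier that comes to 33.4 kcal/mol in electronic energy above the minimum at the reactant end of the path at B3LYP-D3(BJ)/def2-SVP in the gas phase. Beside it I set a barrier that comes to 38.7 kcal/mol in electronic energy above the minimum at the reactant end of the path at ωB97M-V/def2-TZVP//B3LYP-D3(BJ)/def2-SVP in the gas phase.

How far have the bonds come at that point? Early or late is judged here by the bond orders: on average the three forming and breaking bonds have come 49% of their way at the transition state (early under 40%, late over 60%), which makes it central; the place on the way, in per cent of the stretch, is a second measure.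

Do the three bonds change together or one after the other? Along the path H7-S9 lags behind C2-O5, and along the path H7-C7 lags behind C2-O5. The path runs in one stage.

Now I turn to H7-S9. Once 75% of the stretch of the path in which the bonds change lies behind, the electronic energy at B3LYP-D3(BJ)/def2-SVP in the gas phase has come to 27.2 kcal/mol above the minimum at the reactant end of the path; H7-S9 measures 1.42 Å (bond order 0.78), H7-C7 measures 1.67 Å (0.16), C2-O5 measures 2.27 Å (0.07).

At 75% of that stretch the path is not yet at its end: the energy there lies 17.1 kcal/mol above the minimum at the product end of the path. The calculation puts the whole step at a reaction energy that comes to 10.1 kcal/mol in electronic energy between the minima at the two ends of the path at B3LYP-D3(BJ)/def2-SVP in the gas phase.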